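In `C[c:1]1[n:7][n:8](-c2cccc(F)c2)[c:2](=O)[o:9]1>>C[C:1]#[N+:7][N-:8]c1cccc(F)c1.O=[C:2]=[O:9]` the bonds to be broken are C1-O9 and N8-C2, and no new bond has to be made between atoms that start apart. As drawn, from left to right, this step is a loss of carbon dioxide from a 1,3,4-oxadiazol-2(3H)-one to a nitrile imine. The reactant `C[c:1]1[n:7][n:8](-c2cccc(F)c2)[c:2](=O)[o:9]1` is a five-membered heterocycle with three ring heteroatoms and a carbonyl group. Read round the ring, C1 is joined to N7, N7 to N8, N8 to C2, C2 to O9, and O9 back to C1. C1 carries the methyl group and stands between N7 and O9. C2 carries the exocyclic oxygen of the carbonyl group and stands between N8 and O9. N8 carries the aryl group, a phenyl ring with a fluorine meta to the point of attachment. N7 and O9 carry no substituent. Each of the two breaking bonds therefore runs from a ring carbon to a ring heteroatom: C1-O9 joins the methyl-bearing carbon to the ring oxygen, and N8-C2 joins the aryl-bearing nitrogen to the carbonyl carbon. Cutting both divides the ring into two fragments, one holding C1, N7 and N8, the other holding C2 and O9. The three-atom fragment is `C[C:1]#[N+:7][N-:8]c1cccc(F)c1`, an open chain with the methyl group still on C1 and the aryl group still on N8. As drawn, C1-N7 is a triple bond in this chain, N7 bears a formal positive charge, and N8 bears a formal negative charge. N7-N8 remains the link between the two nitrogens, drawn as a single bond between the charged atoms. The two-atom fragment, with the exocyclic oxygen still on C2, is carbon dioxide, `O=[C:2]=[O:9]`. O9 stays attached to C2, and C2-O9 rises to a double bond, so that C2 ends with two double bonds to oxygen. The methyl group and the fluorinated aryl ring pass through the step unchanged in their own connections. One neutral molecule thus gives two neutral molecules, one of them carrying separated formal charges on its adjacent nitrogens. Energies are electronic, at B3LYP-D3(BJ)/def2-SVP in the gas phase, counted from the minimum at the reactant end of the path; how far a bond has come means the share made of its change in Wiberg bond order between the path's two ends. The step has a barrier of 53.9 kcal/mol and a reaction energy of +37.6 kcal/mol. At the saddle point C1-O9 measures 2.28 Å (bond order 0.15) and N8-C2 measures 1.77 Å (bond order 0.52). The 89 steps of its class, computed alike, have a median of 70% for how far the two breaking bonds have come at the saddle point, and eight of ten lie between 68% and 70%; here it is 70% on the mean: this step lies at the upper edge of that span, within a point of its end. Of these steps the half with a reaction energy of +38.3 kcal/mol or under has its saddle points at a median of 70%, the other half at 69%: within a point of each other: in this class the two halves do not part; this step is of the less uphill half. Beside two other classes computed alike, from the most downhill on, each with its median reaction energy and the median of how far the bonds have come at its saddle points: a hydroboration of an alkyne by a free monomeric borane, boron and hydrogen adding to one side over four centres, 52 steps: -48.6 kcal/mol, 28%; a 4 pi electrocyclic ring closure of a pentadienyl cation, 180 steps: -21.1 kcal/mol, 29%; this step's class, 89 steps: +38.3 kcal/mol, 70%. Of every 100 steps of this step's class 99 have the bond in C1-O9's place further along at the saddle point, 0 the one in N8-C2's place, and in 1 the two are level or no call can be made; in this step C1-O9 is the further along. A next step of this step's class has 2 points to allow for around the class's median: eight of ten or more of its steps keep within that.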